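As drawn, the step reads `[CH2:4]=[CH:3]CN(c1[c:1]c(-c2c(n(C)ncc2)=O)c(cc1C)F)C(=O)C1[C@H](c2ccc(F)cc2)CC(=O)N(C)C=1>>C(C1[C@H](c2ccc(cc2)F)CC(=O)N(C=1)C)(=O)N1c2[c:1](c(-c3c(n(ncc3)C)=O)c(F)cc2C)[CH2:4][CH:3]C1`. C1 is the radical carbon of the benzene ring. One of its ring neighbours bears the amide nitrogen, and the other bears a ring holding two adjacent nitrogen atoms and a carbonyl group. The amide nitrogen carries a methylene group, which is bonded to C3. C3 is double-bonded to C4, the terminal methylene end of the allyl group. The acyl group on the same nitrogen leads to a further ring, and that ring bears a fluorophenyl group.

Read left to right, the step is a six-membered ring closure by an aryl radical onto an allyl group.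

Which bonds have to change? C4-C1 is the new bond, and it joins the radical carbon to the terminal carbon of the allyl group. C4-C3 becomes single. As drawn, no bond breaks, and the product has its radical centre on C3.

How long are C4-C1 and C4-C3 at the saddle? The computation gives C4-C1 of length 2.34 Å in the transition structure and a C4-C3 distance of 1.34 Å in the transition state.

What do the structures on either side show? The allyl group of the reactant has C4-C3 of length 1.32 Å at the path's reactant end. The new ring has C4-C1 of length 1.51 Å in the path's last minimum and a C4-C3 distance of 1.49 Å at the path's end.

What is the barrier? For the energies, barriers count from the starting minimum, in gas-phase electronic energy. The source of both geometries and energies is OrbMol v2 (a neural network potential). The step has a 10.3 kcal/mol barrier. The barrier belongs to a single starting conformer.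

Where does the step finish in energy? The calculation finds a -32.6 kcal/mol reaction energy from one end of the path to the other. The potential imitates ωB97M-V/def2-TZVPD.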